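One group differs between my two structures. In the hydrogen member, `O=[CH:4][N:5]1C[CH2:7]C1`, C7 carries two hydrogens. In the hydroxy member, `O=[CH:4][N:5]1C[CH:7](O)C1`, a hydroxy group stands on C7 in place of one of them. Nothing else is touched.

I locate the change relative to the reacting atoms. The step is `O=[CH:4][N:5]1C[CH2:7]C1>>O=[CH:4][NH+:5]1C[CH-:7]C1` for the parent and `O=[CH:4][N:5]1C[CH:7](O)C1>>O=[CH:4][NH+:5]1C[C-:7](O)C1` for the other. H7 leaves C7 and goes across the four-membered ring to N5. C7-H7 breaks. N5-H7 forms. In the drawn product, C7 has a formal negative charge and N5 a formal positive one. The new group sits directly on C7, an atom that gives up a bond. The reacting atoms close a ring of four atoms at the saddle point. N5 also bears the formyl carbon C4, in both members.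

My questions. What does the hydroxy group do to the barrier? How long are the two bonds at each saddle point? Where does each path end?

I need an energy now, and a convention for it: the level is ωB97M-V/def2-TZVP//B3LYP-D3(BJ)/def2-SVP in the gas phase and the energies are given in electronic energy, unless something else is named; a barrier is counted from the minimum at the reactant end of the path. At this level of theory, from the hydrogen member to the hydroxy member the barrier goes down by 3.6 kcal/mol, from 93.8 kcal/mol to 90.2 kcal/mol. That is noted. I move on to the transition states.

The group stands on C7. I ask about C7-H7 at once. For the parent the calculation gives a C7-H7 distance of 1.79 Å at the transition state of the hydrogen member. For the other structure it gives a C7-H7 distance of 1.79 Å at the transition state of the hydroxy member.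

Now the bond at the other end of the transfer, N5-H7. The calculation puts an N5-H7 distance of 1.14 Å at the transition state of the hydrogen member. Beside it I set an N5-H7 distance of 1.15 Å at the transition state of the hydroxy member.

How far have the bonds changed, counted in bond order? One remark on the measure: bond orders are Wiberg bond orders in the IAO basis, at B3LYP-D3(BJ)/def2-SVP. With that measure, on average the two forming and breaking bonds stand at 75% of their change in bond order at the transition state of the hydrogen member. Likewise, on average the two forming and breaking bonds stand at 74% of their change in bond order at the transition state of the hydroxy member. On the position along the path, the calculation says that the transition state is late in both members. Setting the saddle points side by side, the calculation finds that the two members are about the same in the N5-H7 distance, the C7-H7 distance, the mean share of their change in bond order that the two forming and breaking bonds have made and the synchronicity, all at the transition state.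

I leave the judgement on the two saddle points to whoever reads these values. I go on to the ends of the paths. Both products are drawn with separated formal charges, plus on N5 and minus on C7. At this level of theory, the reaction energy in electronic energy between the minima at the two ends of the path at ωB97M-V/def2-TZVP//B3LYP-D3(BJ)/def2-SVP in the gas phase for the hydrogen member, 90.3 kcal/mol, is higher than that for the hydroxy member, 86.3 kcal/mol.

What comes with the lower barrier in this pair?

In this pair the lower barrier at ωB97M-V/def2-TZVP goes with the lower reaction energy between the minima at the two ends of the path.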